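The forecaster's first thought on seeing `[H]/N=[C:4](/[O:9]C)[NH:1][CH3:5]` was that a methyl group would have to swap heteroatoms inside a very tight ring. Reading the drawn structures for myself: C5 is the methyl carbon on N1, N1 is bonded to C4, and C4 carries the methoxy oxygen O9. On the product side stand `C[O:9][CH3:5]` and `N=[C:4]=[NH:1]`. Between the two pictures C5-O9 forms, C5-N1 breaks and C4-O9 breaks. The reacting atoms N1, C4, O9 and C5 make a ring of four atoms at the transition state.

The forecaster reasoned that a methyl carbon would hold partial bonds to two heteroatoms poorly. It reasoned that the small ring would force the angle at C5 away from the linear arrangement that a displacement at carbon should have. The forecaster thought that C4-O9 would need to loosen for O9 to accept the methyl group. It reasoned that nothing in the molecule would offer a cheaper alternative, and that the barrier should therefore be very high. On geometry, the forecaster pictured the methyl group sitting roughly evenly between N1 and O9. It expected the distance to oxygen to be slightly the shorter of the two, since oxygen should bind a methyl group with a shorter bond. The forecaster argued that the energy-rich products should pull the saddle point toward the product side, but that the evenly placed methyl group would balance this. The forecaster concluded that the transition state should be called central.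

The saddle point and the energies are the RGD1 data set's: electronic energies at B3LYP-D3/TZVP in the gas phase, each side as the set optimised it, each molecule on its own. The set assigned the saddle point to this reaction with a trained classifier and reports no path followed from it at a DFT level. Bond orders (Wiberg, IAO basis) and IAO charges are ours, at B3LYP-D3(BJ)/def2-SVP on the set's geometries.

Geometry comes ahead of the energies in these notes. For the new bond to oxygen, the optimised saddle point has C5-O9 at 1.97 Å at the transition state. On that distance, the forecast of 2.00 Å for C5-O9 is 0.03 Å longer than the calculated value and counts as a hit. The bond from the methyl carbon to nitrogen comes next, and the same structure shows C5-N1 at 2.21 Å. The forecast of 2.02 Å for C5-N1 is 0.19 Å shorter than the calculated value. The third bond of the set appears with C4-O9 at 1.44 Å.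

Now the bond orders, which say how far each bond has changed. Around the methyl carbon the analysis gives a bond order of 0.40 for C5-O9 and a bond order of 0.43 for C5-N1. As shares of the whole change: C5-O9 has made 40% of its change in bond order, and C5-N1 has made 57% of its change in bond order. For the bond at the central carbon, C4-O9 has made 16% of its change in bond order. At the transition state, C4-O9 is less advanced than C5-N1. The neighbouring bond in the ring has a bond order of 1.40 for N1-C4 at the transition state. Pooling the three bonds, on average the three forming and breaking bonds stand at 38% of their change in bond order. As to where the saddle point sits between the two sides, the blind forecast that the transition state would be central does not hold: this is an early transition state.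

Energies to finish. The step comes with a reaction energy of 25.6 kcal/mol. The way back has a reverse barrier of 64.5 kcal/mol above the separate products. In the forward direction the calculation finds a 90.1 kcal/mol barrier above the reactant. Regarding this height, the blind forecast of 63.0 kcal/mol for the barrier lies 27.1 kcal/mol under the calculated value.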